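The step is drawn as `COc1nc([C:7](C)=[O:2])c(OC)nc1C.[IrH+:6]1<-2<-3<-4<-5(<-[cH]6[cH]2[cH]3[cH-]5[cH]64)<-[NH:1](C)CC[O:4]1>>COc1nc([C@@H:7](C)[OH:2])c(OC)nc1C.[Ir+:6]<-1<-2<-3<-45([O:4]CC[N:1]5C)<-[cH-]5[cH]1[cH]4[cH]2[cH]35`. From the methyl group on the pyrazine ring the walk passes a ring nitrogen and a carbon bearing a methoxy group, then reaches the carbon that holds the acetyl group. That ring carbon lies between a ring nitrogen and a second methoxy-bearing carbon, and C7 of the acetyl group carries a methyl group and the carbonyl oxygen O2. Both energies and geometries were taken from the neural network potential OrbMol v2. The second molecule is built around Ir6, which carries the hydride H6 directly. Its amine nitrogen N1 holds the proton H1 and a methyl group, and an ethylene chain links N1 to O4, forming a chelate ring with the metal. The ligands of Ir6 at the start include cyclopentadienyl and an amino alkoxide. The charges drawn on the metal and on its ring cancel, and the complex is neutral. At the start and at the end the two molecules make up a single complex. What happens here is the reduction of a carbonyl group by an iridium hydride and the amine bound beside it. As drawn, C7-H6 and O2-H1 form, and Ir6-H6 and N1-H1 break. The end drawing holds a secondary alcohol with a defined configuration at C7. How far have H6 and H1 travelled at the saddle point, what does the climb cost, and does the step end uphill? Before the step Ir6-H6 is 1.58 Å, at the transition state 1.89 Å; N1-H1 moves from 1.02 Å before the step to 1.19 Å in the transition structure. C7-H6 moves from 1.22 Å at the saddle point to 1.10 Å after the step; O2-H1 is 0.97 Å after the step. The saddle-point length of O2-H1 is left out, as the method fixes it less well. At the saddle point the hydride lies nearer to carbon than to the metal but still bridges both, and the proton is on the move. The angle Ir6-H6-C7 is 153° at the saddle point, and the angle N1-H1-O2 is 170° in the transition state. Before the step O2-C7 is 1.21 Å, at the saddle point 1.33 Å, after the step 1.42 Å. Before the step Ir6-N1 is 2.14 Å, at the transition state 2.08 Å, after the step 1.93 Å; Ir6-O4 goes from 2.06 Å before the step to 2.00 Å at the saddle point and to 1.97 Å after the step. OrbMol v2 aims to copy ωB97M-V/def2-TZVPD; a small network taught at this level on like steps corrected the electronic energies. The electronic energies hold no zero-point energy. Barriers are counted from the starting minimum, as gas-phase electronic energy. The step takes a climb of 22.6 kcal/mol to the saddle point. One arrangement and conformer of the partners was followed, and a lower one is not ruled out. The second minimum sits 1.7 kcal/mol above the first, which leaves 20.9 kcal/mol for the reverse step.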